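`C[C@H:2]1[CH:7]=[C:6](c2cccc(F)c2)[CH2:8][C:9]1=[O:1]`

A methyl group and one hydrogen sit on C2, a phenyl ring carrying fluorine at its meta position sits on C6, and the ketone carbon C9 stands between C2 and the methylene carbon C8 in `C[C@H:2]1[CH:7]=[C:6](c2cccc(F)c2)[CH2:8][C:9]1=[O:1]>>C/[CH:2]=[CH:7]/[C:6](c1cccc(F)c1)=[CH2:8].[C-:9]#[O+:1]`. The step drawn here, read from left to right, is a cheletropic loss of carbon monoxide from a cyclic ketone to a diene. The reactant is a ring of five carbons, running from C9 through C2, C7, C6 and C8 and closing at C9. Its one carbon-carbon double bond joins C7 and C6, and the ketone oxygen O1 stands on C9. C2 is the one stereocentre of the ring, and it is drawn with a defined configuration. C7 bears one hydrogen, C8 bears two, and C6 bears the aryl ring and no hydrogen. In this step C2-C9 breaks and C8-C9 breaks, and C9 and O1 leave the ring as carbon monoxide. That molecule is drawn with a triple bond between C9 and O1, a formal negative charge on C9 and a formal positive charge on O1; the ketone had a double bond there and no formal charges. In the open carbon chain, C2-C7 rises to a double bond, C6-C8 rises to a double bond, and C7-C6 drops to a single bond. At C2 the methyl group is drawn trans to C6, and the stereocentre is gone. C8 is now a methylene end, and C6, still carrying the aryl ring, links the two double bonds. Geometries from B3LYP-D3(BJ)/def2-SVP; on them electronic energies in the gas phase, barriers from the reactant at its lowest located minimum. At B3LYP/def2-SVP this step's barrier is 53.6 kcal/mol, at B3LYP-D3(BJ)/def2-SVP 52.9 kcal/mol: a move by -0.7 kcal/mol. For that change the class's median is -1.1 kcal/mol over 378 steps computed alike; eight of ten lie between -1.8 kcal/mol and -0.6 kcal/mol; this step lies inside that span. Add the class's median to a barrier at B3LYP/def2-SVP: in eight of ten or more of these steps the sum lay within 0.7 kcal/mol of the barrier at B3LYP-D3(BJ)/def2-SVP; on a next step of the class allow for as much. This step's own sum, 52.5 kcal/mol, misses its barrier at B3LYP-D3(BJ)/def2-SVP by 0.4 kcal/mol: within the allowance.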